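How high is the barrier for `C[CH2:6][OH:1].C1CC1[C:9](C1CC1)=[O:4]>>C[CH:6]=[O:1].C1CC1[CH:9](C1CC1)[OH:4]`, and how much does its number depend on the level of theory?

Let us start from the bonds. H6-C9 forms and H1-O4 forms, while H6-C6 breaks and O1-H1 breaks. C6-O1 rises to a double bond and C9-O4 drops to a single bond. Reading the drawing, H6 leaves C6 for C9 and H1 leaves O1 for O4, and C9 keeps its two three-membered rings on both sides. The step drawn here, read from left to right, is an uncatalysed transfer of two hydrogens from an alcohol to a carbonyl group.

The next thing to name is where the structures come from. The saddle point and the minima on both sides were optimised at B3LYP-D3(BJ)/def2-SVP, and every other level in this answer is a single point on those geometries. Two questions are open now. What does going to each other level do to the barrier? And how high is the barrier at each of them? Unless the sentence names something else, read every energy as electronic energy at B3LYP-D3(BJ)/def2-SVP in the gas phase and every barrier as measured from the separated molecules.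

Take the shifts ahead of the barriers. The opening shift concerns the dispersion term. At B3LYP-D3(BJ)/def2-SVP, in electronic energy, the D3(BJ) dispersion term lowers the barrier, counted from the separated molecules, by 6.5 kcal/mol. Next comes a change of basis set alone, and set against B3LYP-D3(BJ)/def2-SVP, B3LYP-D3(BJ)/def2-TZVP//B3LYP-D3(BJ)/def2-SVP raises the barrier, counted from the separated molecules, by 5.7 kcal/mol; both barriers are in electronic energy in the gas phase. With the basis set kept and the functional changed, set against B3LYP-D3(BJ)/def2-SVP, PBE0-D3(BJ)/def2-SVP//B3LYP-D3(BJ)/def2-SVP lowers the barrier, counted from the separated molecules, by 2.2 kcal/mol; both barriers are in electronic energy in the gas phase. Two levels remain, and each of them changes functional and basis set at once. For the first of these, set against B3LYP-D3(BJ)/def2-SVP, M06-2X/def2-TZVP//B3LYP-D3(BJ)/def2-SVP raises the barrier, counted from the separated molecules, by 7.8 kcal/mol; both barriers are in electronic energy in the gas phase. For the second, set against B3LYP-D3(BJ)/def2-SVP, ωB97X-D/def2-TZVP//B3LYP-D3(BJ)/def2-SVP raises the barrier, counted from the separated molecules, by 7.8 kcal/mol; both barriers are in electronic energy in the gas phase.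

Now the barriers themselves, in that same order. The geometry's own level has a 22.9 kcal/mol barrier above the separated molecules, in electronic energy at B3LYP-D3(BJ)/def2-SVP in the gas phase. With the dispersion term taken out, the saddle point shows a 29.4 kcal/mol barrier above the separated molecules, in electronic energy at B3LYP/def2-SVP//B3LYP-D3(BJ)/def2-SVP in the gas phase. The change of basis set brings a 28.6 kcal/mol barrier above the separated molecules, in electronic energy at B3LYP-D3(BJ)/def2-TZVP//B3LYP-D3(BJ)/def2-SVP in the gas phase. The change of functional with the basis set kept brings a 20.7 kcal/mol barrier above the separated molecules, in electronic energy at PBE0-D3(BJ)/def2-SVP//B3LYP-D3(BJ)/def2-SVP in the gas phase. The remaining two levels have, in turn, a 30.7 kcal/mol barrier above the separated molecules, in electronic energy at M06-2X/def2-TZVP//B3LYP-D3(BJ)/def2-SVP in the gas phase and a 30.7 kcal/mol barrier above the separated molecules, in electronic energy at ωB97X-D/def2-TZVP//B3LYP-D3(BJ)/def2-SVP in the gas phase.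

One question is still open: how far apart in energy do the two sides of the step lie? We walk through the levels once more, in the order used for the barriers. The geometry's own level has a reaction energy that comes to 9.9 kcal/mol between the separate, relaxed molecules of the two sides, in electronic energy at B3LYP-D3(BJ)/def2-SVP in the gas phase. With the dispersion term taken out, the two sides show a reaction energy that comes to 10.7 kcal/mol between the separate, relaxed molecules of the two sides, in electronic energy at B3LYP/def2-SVP//B3LYP-D3(BJ)/def2-SVP in the gas phase. The change of basis set brings a reaction energy that comes to 10.3 kcal/mol between the separate, relaxed molecules of the two sides, in electronic energy at B3LYP-D3(BJ)/def2-TZVP//B3LYP-D3(BJ)/def2-SVP in the gas phase. The change of functional with the basis set kept brings a reaction energy that comes to 9.9 kcal/mol between the separate, relaxed molecules of the two sides, in electronic energy at PBE0-D3(BJ)/def2-SVP//B3LYP-D3(BJ)/def2-SVP in the gas phase. The remaining two levels have, in turn, a reaction energy that comes to 9.8 kcal/mol between the separate, relaxed molecules of the two sides, in electronic energy at M06-2X/def2-TZVP//B3LYP-D3(BJ)/def2-SVP in the gas phase and a reaction energy that comes to 9.2 kcal/mol between the separate, relaxed molecules of the two sides, in electronic energy at ωB97X-D/def2-TZVP//B3LYP-D3(BJ)/def2-SVP in the gas phase.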